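`COC(=O)O[C:4]1=[CH:8][C@H:5](c2ccccc2)[O:2][C:9](=O)[CH2:7]1`

Two bonds have to break in this step, C7-C9 and C5-O2. Both are ring bonds. The reaction as drawn is `COC(=O)O[C:4]1=[CH:8][C@H:5](c2ccccc2)[O:2][C:9](=O)[CH2:7]1>>COC(=O)O[C:4](/[CH:8]=[CH:5]\c1ccccc1)=[CH2:7].O=[C:9]=[O:2]`. As drawn, from left to right, this step is a retro-hetero-Diels-Alder loss of carbon dioxide from a 3,6-dihydro-2-pyranone to a diene.

Read the reactant around its ring and six atoms come up: C4, C8, C5, O2, C9 and C7. C4 is double-bonded to C8 and carries the oxygen of the carbonate group. C5 bears the phenyl group and one hydrogen. C9 is a carbonyl carbon, bonded to O2 in the ring and to a second oxygen outside it. C7 is a methylene group between C9 and C4.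

With C7-C9 and C5-O2 gone, C9 leaves with its two oxygens as carbon dioxide. O2-C9 rises to a double bond. What stays is an open chain of four carbons, C7, C4, C8 and C5, with the phenyl group on C5 and the carbonate oxygen on C4. In that chain C7-C4 rises to a double bond, C8-C5 rises to a double bond, and C4-C8 drops to a single bond. The product as drawn has C4 and the phenyl group cis across C8-C5. The phenyl ring and the carbonate group keep all their own bonds.

The path itself comes next. Unless something else is named, an energy here is an electronic energy at B3LYP-D3(BJ)/def2-SVP in the gas phase, and a barrier is counted from the minimum at the reactant end of the path. Charges are IAO charges and bond orders are Wiberg bond orders in the IAO basis.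

The two ring bonds are the ones to watch, C5-O2 and C7-C9. In the calculation, at 23% of the stretch of the path in which the bonds change the electronic energy at B3LYP-D3(BJ)/def2-SVP in the gas phase is 25.3 kcal/mol above the minimum at the reactant end of the path, with C7-C9 at 1.55 Å (bond order 0.90), C5-O2 at 1.89 Å (0.62).

Do C5-O2 and C7-C9 change together, or one after the other? Along the path C7-C9 lags behind C5-O2. C5-O2 is half changed at 38% of the stretch of the path in which the bonds change, and C7-C9 is half changed at 66% of that stretch.

Where on the path does the transition state lie? The transition state comes at 56% of that stretch, and judged by how far the bond changes have come, the transition state is central.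

Which of the two bonds stands further along there? At the transition state, C5-O2 is further along than C7-C9.

How high is the transition state? The calculation gives a barrier of 36.5 kcal/mol in electronic energy above the minimum at the reactant end of the path at B3LYP-D3(BJ)/def2-SVP in the gas phase. Beside it stands a barrier of 43.9 kcal/mol in electronic energy above the minimum at the reactant end of the path at ωB97M-V/def2-TZVP//B3LYP-D3(BJ)/def2-SVP in the gas phase.

The path has a single stage. The atoms to look at next are C7 and C9, then C5 and O2. Then at 76% of the stretch of the path in which the bonds change the electronic energy at B3LYP-D3(BJ)/def2-SVP in the gas phase is 31.1 kcal/mol above the minimum at the reactant end of the path, with C7-C9 at 2.00 Å (bond order 0.32), C5-O2 at 2.44 Å (0.06).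

The point at 76% of that stretch is not the path's end: its energy stands 31.8 kcal/mol above the minimum at the product end of the path. The step has a reaction energy of -0.7 kcal/mol in electronic energy between the minima at the two ends of the path at B3LYP-D3(BJ)/def2-SVP in the gas phase.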